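`FC(F)(F)[C:1]([O:6][C@H:5](C1CC1)[CH:9]=[CH2:7])=[NH:4]`

Six atoms make up the ring in which the bonds change: C1, N4, C7, C9, C5 and O6, all of them in the step `FC(F)(F)[C:1]([O:6][C@H:5](C1CC1)[CH:9]=[CH2:7])=[NH:4]>>FC(F)(F)[C:1](=[O:6])[NH:4][CH2:7]/[CH:9]=[CH:5]/C1CC1`. At the transition state the calculation has these six reacting atoms in a chair.

As drawn, from left to right, this step is a [3,3]-sigmatropic rearrangement of an allylic imidate to an amide (the Overman type).

Read the two sides atom by atom. In the reactant, O6 links C1 to C5, C1 carries the trifluoromethyl group and a double bond to N4, and C5 carries the three-membered ring and the vinyl arm that ends in C7. N4-C7 is the new bond, and O6-C5 breaks. C1-O6 rises to a double bond, and N4-C1 drops to a single bond. C5-C9 rises to a double bond, and C9-C7 drops to a single bond. The three-membered ring and the trifluoromethyl group stay as drawn.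

All of this passes through one saddle point. How high does it stand, from which starting point is that height counted, and what becomes of the number on a change of level?

Take the height first. What follows is electronic energy at ωB97M-V/def2-TZVP on geometries from B3LYP-D3(BJ)/def2-SVP in the gas phase wherever nothing else is named, with each barrier counted from the reactant at its lowest located minimum. For this rearrangement, the calculation finds a barrier of 33.2 kcal/mol in electronic energy above the reactant at its lowest located minimum at ωB97M-V/def2-TZVP//B3LYP-D3(BJ)/def2-SVP in the gas phase.

Now the starting point. Only one molecule takes part here, with no second partner to separate from. The path through the saddle point ends on the reactant side in a minimum, and that minimum is a starting point of its own. Counted from it, the same saddle point has a barrier of 25.6 kcal/mol in electronic energy above the minimum at the reactant end of the path at ωB97M-V/def2-TZVP//B3LYP-D3(BJ)/def2-SVP in the gas phase.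

What remains is the level. What do other levels give for this one saddle point? Keeping the structures of the saddle point and of the minima on both sides as B3LYP-D3(BJ)/def2-SVP gave them, the barrier in electronic energy above the reactant at its lowest located minimum in the gas phase is 28.4 kcal/mol at B3LYP-D3(BJ)/def2-SVP, 26.4 kcal/mol at B3LYP-D3(BJ)/6-31G(d), 30.3 kcal/mol at PBE0-D3(BJ)/def2-TZVP, 33.3 kcal/mol at ωB97X-D/def2-TZVP and 33.2 kcal/mol at ωB97M-V/def2-TZVP.

Three comparisons remain, each against the level that supplied the geometries. In electronic energy in the gas phase, the change from B3LYP-D3(BJ)/def2-SVP to B3LYP-D3(BJ)/6-31G(d)//B3LYP-D3(BJ)/def2-SVP lowers the barrier, counted from the reactant at its lowest located minimum, by 2.0 kcal/mol. Next to that, in electronic energy in the gas phase, the change from B3LYP-D3(BJ)/def2-SVP to PBE0-D3(BJ)/def2-TZVP//B3LYP-D3(BJ)/def2-SVP raises the barrier, counted from the reactant at its lowest located minimum, by 1.9 kcal/mol. Then comes the third comparison: in electronic energy in the gas phase, the change from B3LYP-D3(BJ)/def2-SVP to ωB97X-D/def2-TZVP//B3LYP-D3(BJ)/def2-SVP raises the barrier, counted from the reactant at its lowest located minimum, by 4.9 kcal/mol.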